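`[BH3-:5][NH3+:7].COc1ccc(C[CH:2]=[O:4])cc1`

The aldehyde carbon C2 of `COc1ccc(C[CH:2]=[O:4])cc1` carries one hydrogen, a double bond to O4 and a methylene group, and O4 has no other substituent. That methylene group joins C2 to a six-membered benzene ring. A methoxy group stands on the ring, para to the methylene group, so the molecule is para-methoxyphenylacetaldehyde. Its partner, `[BH3-:5][NH3+:7]`, is ammonia borane, in which nitrogen and boron are directly bonded and neither atom bears a carbon group. N7 carries three hydrogens, H7 among them, and a formal positive charge. B5 carries three hydrogens, H5 among them, and a formal negative charge. The two hydrogens that travel therefore start on neighbouring atoms of one molecule and end on neighbouring atoms of the other. In one step, H7-N7 breaks and H7-O4 forms, B5-H5 breaks and H5-C2 forms, and C2-O4 drops to a single bond. One product is `[BH2:5][NH2:7]`, aminoborane, drawn without formal charges, with two hydrogens left on B5, two left on N7, and the two atoms still joined. The other product is `COc1ccc(C[CH2:2][OH:4])cc1`, a primary alcohol, para-methoxyphenylethanol. In it, C2 has become a methylene carbon bearing its original hydrogen and the former H5, and O4 is the oxygen of a hydroxyl group that holds the former H7. The methylene group next to C2 stays in place as the link to the ring, and the methoxy group remains para to it. As drawn, the whole reaction is `[BH3-:5][NH3+:7].COc1ccc(C[CH:2]=[O:4])cc1>>[BH2:5][NH2:7].COc1ccc(C[CH2:2][OH:4])cc1`.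

For this reaction's class there is a card, counted over 43 reactions that we computed ourselves; as drawn, each is a transfer of two hydrogens from an amine borane to a carbonyl group, and each has a path that joins its two ends; all of them pair ammonia borane or an amine borane with an aliphatic aldehyde; of this reaction the same holds, and the card was counted without it. At ωB97M-V/def2-TZVP//B3LYP-D3(BJ)/def2-SVP in the gas phase, all energies are electronic; a barrier counts from the separated molecules. The card's barriers have a median of 2.9 kcal/mol, which is the card's estimate for this reaction; eight of ten lie between 0.8 kcal/mol and 5.4 kcal/mol. The card's test on itself: each member is left out in turn and given the median of the others; the mean absolute error is 1.8 kcal/mol, and 65% of the estimates lie within two kcal/mol. Calculated, this reaction's barrier is 1.6 kcal/mol. Against the card's middle eight tenths this barrier lies inside the span. The estimate is 1.3 kcal/mol too high; this miss is about as large as the card's mean error, 1.8 kcal/mol. At the saddle point, for H7-O4 eight of ten of the card's reactions have 1.33 Å to 1.41 Å; their median, the estimate, is 1.38 Å, and the calculation gives 1.36 Å, 0.02 Å from it; for H5-C2 eight of ten of the card's reactions have 1.36 Å to 1.42 Å; their median, the estimate, is 1.39 Å, and the calculation gives 1.37 Å, 0.02 Å from it; for H7-N7 eight of ten of the card's reactions have 1.13 Å to 1.16 Å; their median, the estimate, is 1.14 Å, and the calculation gives 1.15 Å, 0.01 Å from it; for B5-H5 eight of ten of the card's reactions have 1.35 Å to 1.38 Å; their median, the estimate, is 1.37 Å, and the calculation gives 1.38 Å, 0.01 Å from it. Estimate and calculation alike have the two forming bonds equally long to within 0.03 Å. The saddle point is early, judged by how far the bond changes have come.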